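The bonds to make and break stand in `C[C@H:1](CC=O)[OH:8]>>C[C:1](CC=O)=[O:8].[H][H]`: H1-H8 is made, and C1-H1 and O8-H8 are broken. A hydrogen-hydrogen bond forms, a carbon-hydrogen bond breaks, a hydrogen-oxygen bond breaks and a carbon-oxygen single bond becomes a double bond: this step and the other members of its class, steps that start from one molecule, taken from two public data sets and computed anew, share this pattern of bonds. For the class it counts which bonds change and which of them share an atom, nothing else in the molecule; no member has more than 9 non-hydrogen atoms. The reactant is one open-chain molecule, an aldehyde of four carbon atoms with a hydroxyl group on the carbon next but one to the carbonyl carbon. That carbon is C1, a stereocentre as drawn, and its four substituents are a methyl group, a methylene group leading on to the aldehyde group, the hydrogen H1 and the oxygen O8. O8 is bonded to C1 and H8 alone. No atom in the drawing carries a formal charge. H1 and H8 stand on two atoms joined to each other, C1 and O8. The new bond H1-H8 joins these two hydrogens, which leave C1 and O8 in the same step as one molecule of hydrogen. At the saddle point the reacting atoms C1, H1, H8 and O8 form a ring of four atoms. The other product is a chain with two carbonyl groups: C1-O8 rises to a double bond, C1 now bears the methyl group, the methylene group and O8, and O8 bears no hydrogen. C1 is no longer a stereocentre, and one molecule of reactant has become two molecules of product. Counted from the minimum at the reactant end of the path: electronic energies, gas phase, geometries from B3LYP-D3(BJ)/def2-SVP throughout. -0.8 kcal/mol: by so much this step's barrier moves from B3LYP/def2-SVP, 86.1 kcal/mol, to B3LYP-D3(BJ)/def2-SVP, 85.3 kcal/mol. That move has a median of -0.5 kcal/mol in its class (106 steps computed alike) and runs from -1.0 kcal/mol to -0.3 kcal/mol in eight of ten: this step lies inside that span. The class's median move is small, -0.5 kcal/mol, so it is the allowance that counts; for a next step of this class computed alike, add the class's median to its barrier at B3LYP/def2-SVP and allow 0.5 kcal/mol either way for the barrier at B3LYP-D3(BJ)/def2-SVP: of the steps counted, eight of ten or more bear that out. With nothing added this step's barriers at B3LYP/def2-SVP and at B3LYP-D3(BJ)/def2-SVP lie 0.8 kcal/mol apart; with the median added the sum reads 85.6 kcal/mol and misses by 0.3 kcal/mol: within the allowance. This step belongs to the 106 steps counted.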